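How high is the barrier for `COc1cccc([C:5]([CH:4]=[CH2:7])=[N+:2]=[N-:3])c1>>COc1cccc([C:5]2=[CH:4][CH2:7][N:3]=[N:2]2)c1`, and what does its transition state look like?

The forecaster's first thought on seeing the two structures was that the terminal nitrogen N3 would swing onto the terminal alkene carbon C7. You can check on the drawing what that needs. On the left, C5 carries the diazo nitrogens N2 and N3, the vinyl group made of C4 and C7, and an aryl ring with a methoxy group in the meta position. On the right, C7-N3 is the one new bond, and no bond is drawn as breaking. In the same step C7-C4 and C5-N2 drop to single bonds, and C4-C5 rises to a double bond. The product holds a five-membered ring made of three carbons and two nitrogens. As drawn, from left to right, this step is a 1,5-electrocyclisation of a vinyldiazo compound to a 3H-pyrazole.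

Now follow the forecaster on to the barrier, with no number in hand yet. The forecaster reasoned that the aryl ring on C5 would spread out the electron density of the diazo carbon. That delocalisation should stabilise the open reactant. The barrier should then sit somewhat above that of a bare vinyl diazo compound. The methoxy group, unable to conjugate directly into C5 from the meta position, was mistakenly thought to be only a weak inductive donor, when in fact it withdraws electrons by induction. The forecaster judged that C7 would be open for the closure, with no substituent on the vinyl group. The forecaster guessed a figure for the barrier from these points.

Next came the shape of the transition state. The forecaster reasoned that a closure over a pi system should make its new bond at a long distance, well before the product geometry. The forecaster guessed a value for the C7-N3 distance from the same reasoning. The forecaster pictured the pi reorganisation as only partly advanced and the transition state as central.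

Now we can open the calculation and take these questions one at a time, geometry before energy. Start with the bond that has to form. The optimised structure has C7-N3 measuring 2.20 Å at the transition state. The forecast of 2.20 Å for C7-N3 is exactly the calculated value and counts as a hit. The finished ring carries C7-N3 measuring 1.47 Å at the product end of the path.

Distances alone tell only part of the story, so we turn to charges and bond orders. To read them, keep in mind that by bond order is meant the Wiberg bond order in the IAO basis, by charge the IAO charge, at B3LYP-D3(BJ)/def2-SVP. The two atoms of the new bond come first. At the carbon end the calculation has C7 with a charge of -0.32 e at the reactant end of the path, next to C7 with a charge of -0.33 e at the transition state. At the nitrogen end it has N3 with a charge of -0.10 e at the reactant end of the path, next to N3 with a charge of -0.09 e at the transition state.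

Then look at the bonds at the saddle point. The new bond stands at a bond order of 0.44 for C7-N3. The other bonds of the chain show a bond order of 1.40 for C4-C5, a bond order of 1.46 for C7-C4 and a bond order of 2.12 for N2-N3. C7-N3 has made 39% of its change in bond order. Along the path the bonds change in one stage. As for the overall look of the transition state, the blind forecast that the transition state would be central does not hold: this is an early transition state.

That leaves the energies, and for those we need a convention. From now on energies are given in electronic energy at PBE0-D3(BJ)/def2-TZVP//B3LYP-D3(BJ)/def2-SVP in the gas phase, unless something else is named, and a barrier is counted from the minimum at the reactant end of the path. The whole step comes with a reaction energy in electronic energy between the minima at the two ends of the path at PBE0-D3(BJ)/def2-TZVP//B3LYP-D3(BJ)/def2-SVP in the gas phase that comes to -13.4 kcal/mol.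

Ahead of the height itself, ask how far a surrounding medium moves the climb. Going from the gas phase to a conductor-like polarizable continuum model of toluene at B3LYP-D3(BJ)/def2-SVP, in electronic energy, moves the barrier, counted from the reactant at its lowest located minimum, by 0.2 kcal/mol, which counts as about the same, and going from the gas phase to the SMD (solvation model based on density) continuum model of toluene at B3LYP-D3(BJ)/def2-SVP, in electronic energy, moves the barrier, counted from the reactant at its lowest located minimum, by 0.7 kcal/mol, which counts as about the same. The other solvent gives a second pair: going from the gas phase to a conductor-like polarizable continuum model of acetonitrile at B3LYP-D3(BJ)/def2-SVP, in electronic energy, moves the barrier, counted from the reactant at its lowest located minimum, by 0.5 kcal/mol, which counts as about the same, and going from the gas phase to the SMD (solvation model based on density) continuum model of acetonitrile at B3LYP-D3(BJ)/def2-SVP, in electronic energy, lowers the barrier, counted from the reactant at its lowest located minimum, by 1.1 kcal/mol.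

The last thing to look at is the height of the climb across the methods. The barrier in electronic energy above the minimum at the reactant end of the path in the gas phase, always with the saddle point and the minima on both sides as optimised at B3LYP-D3(BJ)/def2-SVP, comes to 23.9 kcal/mol at B3LYP-D3(BJ)/def2-SVP, 22.1 kcal/mol at B3LYP/6-31G(d), 25.7 kcal/mol at M06-2X/6-31G(d), 26.2 kcal/mol at ωB97X-D/def2-TZVP and 23.4 kcal/mol at PBE0-D3(BJ)/def2-TZVP. The blind forecast of 22.0 kcal/mol for the barrier in electronic energy above the minimum at the reactant end of the path at PBE0-D3(BJ)/def2-TZVP//B3LYP-D3(BJ)/def2-SVP in the gas phase lies 1.4 kcal/mol under the calculated value and counts as a hit.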